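`Br[C:8]([CH:1]=[CH2:2])=[CH2:6].CC(C)(C)[C:4](c1ccccc1)=[S:9]`

Bromine on C8, and a tert-butyl group and a phenyl ring on C4: these are the groups that the drawing places on the reacting atoms of `Br[C:8]([CH:1]=[CH2:2])=[CH2:6].CC(C)(C)[C:4](c1ccccc1)=[S:9]>>CC(C)(C)[C@@:4]1(c2ccccc2)[CH2:2][CH:1]=[C:8](Br)[CH2:6][S:9]1`. The step drawn here, read from left to right, is a hetero-Diels-Alder reaction of a diene with a thiocarbonyl compound.

What are the two molecules on the left? The diene `[CH2:2]=[CH:1][C:8](=[CH2:6])Br` is a chain of four carbons, C6, C8, C1 and C2, with double bonds at C8-C6 and C2-C1 and a single bond at C1-C8. C8 bears the bromine, C1 bears one hydrogen, and C2 and C6 are methylene ends. The thiocarbonyl compound `CC(C)(C)[C:4](=[S:9])c1ccccc1` has C4 doubly bonded to S9, and C4 bears no hydrogen.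

What stands on the right? The product `CC(C)(C)[C@@:4]1(c2ccccc2)[CH2:2][CH:1]=[C:8](Br)[CH2:6][S:9]1` is one molecule with a six-membered ring of five carbons and one sulfur. C4 has four different neighbours there: S9, C2, the tert-butyl group and the phenyl ring. The drawing gives one configuration at this centre.

Which bonds are new? Two bonds form. C2-C4 forms between the methylene end beside C1 and the thiocarbonyl carbon. C6-S9 forms between the methylene end beside C8 and the sulfur.

Which bonds are gone? No bond breaks. C4-S9 drops to a single bond. C8-C6 drops to a single bond, and C2-C1 drops to a single bond. C1-C8 rises to a double bond, the one double bond of the ring as drawn.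

A reaction energy is the difference between the separate, relaxed molecules of the two sides; both levels are run on one set of geometries, from B3LYP-D3(BJ)/def2-SVP; electronic energies in the gas phase are used throughout.

For this step the calculation gives a reaction energy of -33.0 kcal/mol at M06-2X/def2-TZVP and of -35.9 kcal/mol at ωB97M-V/def2-TZVP: the reaction energy shifts by -2.9 kcal/mol.

Over 160 counted steps of this class, the shift has its median at -2.8 kcal/mol; -4.3 kcal/mol to -1.4 kcal/mol holds eight of ten; this step, not one of those counted, lies inside that span.

Given a further step of the class, the reaction energy at ωB97M-V/def2-TZVP is estimated as the one at M06-2X/def2-TZVP less 2.8 kcal/mol, with a margin of 1.5 kcal/mol, that span's farthest reach from its median; what the margin covers is the shift's spread among the counted steps, not the error of either level; in this class the margin exceeds half of the median shift (1.5 kcal/mol against 2.8 kcal/mol): eight of ten counted steps shift the same way, by anything from -4.3 kcal/mol to -1.4 kcal/mol, so the rule gives the direction rather than the size.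

Worked on this step, -33.0 kcal/mol less 2.8 kcal/mol makes -35.8 kcal/mol; the value computed at ωB97M-V/def2-TZVP is -35.9 kcal/mol; the two values lie 0.1 kcal/mol apart, inside the margin; taken over unchanged, the value at M06-2X/def2-TZVP would lie 2.9 kcal/mol from the one at ωB97M-V/def2-TZVP.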